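`CS/[CH:7]=[CH:9]/[CH:1]=[CH2:4].c1coc(C[CH:5]=[O:3])c1`

Look at the drawing before anything else. The diene `CS/[CH:7]=[CH:9]/[CH:1]=[CH2:4]` has a methylthio group on C7 and only hydrogen on C9, C1 and C4, and it is the same diene in both reactions. The aldehyde has a hydrogen on C5, and its other substituent is a methylene. That methylene carries the group that changes. In the 2-furyl member the aldehyde is `O=CCc1ccco1`, and in the 1,3-dioxolan-2-yl member it is `O=CCC1OCCO1`, where the ring carbon on the methylene bears two oxygens. The reaction as drawn for the 2-furyl member is `CS/[CH:7]=[CH:9]/[CH:1]=[CH2:4].c1coc(C[CH:5]=[O:3])c1>>CS[C@H:7]1[CH:9]=[CH:1][CH2:4][C@H:5](Cc2ccco2)[O:3]1`. Two bonds form, C4-C5 and C7-O3, and they close a ring of six atoms. C5-O3 drops to a single bond, C1-C9 rises to a double bond, C4-C1 drops to a single bond and C9-C7 drops to a single bond. So the changed group sits on no reacting atom: one methylene stands between it and C5.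

The forecaster reasoned that the methylene would cut off any conjugation with the carbonyl and leave only a weak inductive effect. It expected the two ring oxygens of the 1,3-dioxolan-2-yl group to make C5 slightly more electrophilic. The 2-furyl group should pull on the carbonyl a touch less. Its flat ring should also make dispersion contact with the diene, and the forecaster thought that this would partly cancel the inductive edge. The forecaster concluded that the two barriers would be essentially the same, with a small residual difference in favour of the 1,3-dioxolan-2-yl member.

What follows is electronic energy at ωB97M-V/def2-TZVP on geometries from B3LYP-D3(BJ)/def2-SVP in the gas phase, with each barrier counted from the separated molecules, wherever nothing else is named. The blind forecast that the two barriers would come out about the same does not hold: the barrier in electronic energy above the separated molecules at ωB97M-V/def2-TZVP//B3LYP-D3(BJ)/def2-SVP in the gas phase for the 2-furyl member, 18.4 kcal/mol, is lower than that for the 1,3-dioxolan-2-yl member, 19.8 kcal/mol. Between the two members, the barrier in electronic energy above the separated molecules at ωB97M-V/def2-TZVP//B3LYP-D3(BJ)/def2-SVP in the gas phase of the 1,3-dioxolan-2-yl member lies 1.4 kcal/mol above that of the 2-furyl member. On the size of that gap, the blind forecast of 0.7 kcal/mol for the gap between the two barriers in electronic energy above the separated molecules at ωB97M-V/def2-TZVP//B3LYP-D3(BJ)/def2-SVP in the gas phase came out 0.7 kcal/mol too small.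

Next come the two transition states. C5 is the reacting atom with the changed side chain, so the bond to ask about is C4-C5, and then C7-O3. The bond orders are of Wiberg's kind, in the IAO basis, at B3LYP-D3(BJ)/def2-SVP. The two members are about the same in the C4-C5 distance, the C7-O3 distance, the share of its change in bond order that C4-C5 has made and the share of its change in bond order that C7-O3 has made, all at the transition state. Where does each member stand within its own pair of new bonds? At the transition state of the 2-furyl member, C7-O3 is less advanced than C4-C5, and at the transition state of the 1,3-dioxolan-2-yl member, C7-O3 is less advanced than C4-C5. Along the path of the step, the transition state is central in both members. At the end of the step, with the ring closed, the reaction energy in electronic energy between the separate, relaxed molecules of the two sides at ωB97M-V/def2-TZVP//B3LYP-D3(BJ)/def2-SVP in the gas phase for the 1,3-dioxolan-2-yl member, -31.4 kcal/mol, is higher than that for the 2-furyl member, -32.7 kcal/mol. A second look at the two barriers comes from the method behind the geometries: the barrier in electronic energy above the separated molecules at B3LYP-D3(BJ)/def2-SVP in the gas phase for the 2-furyl member, 12.4 kcal/mol, and that for the 1,3-dioxolan-2-yl member, 12.9 kcal/mol, are about the same.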